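`CCC[C:6]([CH:5]=[CH2:8])=[CH2:2].N#C[C:3]#[CH:9]>>CCC[C:6]1=[CH:5][CH2:8][C:3](C#N)=[CH:9][CH2:2]1`

`C[C:6]([CH:5]=[CH2:8])=[CH2:2].N#C[C:3]#[CH:9]>>C[C:6]1=[CH:5][CH2:8][C:3](C#N)=[CH:9][CH2:2]1`

As drawn, from left to right, either reaction is a Diels-Alder reaction with an alkyne as the dienophile.

Only the group on C6 differs: a propyl group in the propyl member, a methyl group in the methyl member. Everything else in these notes goes for both reactions. The first molecule is a diene with the carbon chain C2, C6, C5, C8: double bonds C6-C2 and C8-C5, joined by the single bond C5-C6. C2 and C8 are its methylene ends, and C6, bearing the varied group, is an inner carbon. The second molecule is identical in both reactions: a terminal alkyne, C3-C9, with a cyano group on C3 and a hydrogen on C9.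

Two bonds form, C8-C3 and C2-C9, each joining a diene end to an alkyne carbon. No bond breaks as drawn. C8-C5 and C6-C2 drop to single bonds, C5-C6 rises to a double bond, and C3-C9 goes from triple to double. C6 takes on no new partner, but it is bonded directly to C2, so the varied group sits next to an atom that gains a bond. Each product is a six-membered ring of C2, C6, C5, C8, C3 and C9, with C2 and C8 as its methylene carbons. The cyano group stays on C3 and the varied group on C6, three ring bonds from C3 either way round.

Both members' barriers are counted from the separated molecules; each structure is optimised at B3LYP-D3(BJ)/def2-SVP, and the harmonic frequencies are computed on it at the same level; the level and the medium stay the same throughout: B3LYP-D3(BJ)/def2-SVP, in the gas phase; a gap is called only where it is larger than 1.0 kcal/mol; the free energies are for 298.15 K, each molecule taken as an ideal gas at 1 atm; the free energy, unlike the electronic energy, counts that two separate molecules give up free motion to reach one saddle point.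

The propyl member comes to a barrier of 12.2 kcal/mol in electronic energy, the methyl member to one of 13.3 kcal/mol; the gap is 1.1 kcal/mol, and the lower barrier is the propyl member's.

In free energy the barrier is 23.7 kcal/mol for the propyl member and 24.6 kcal/mol for the methyl member, a gap of 0.9 kcal/mol: too close to call.

The propyl member's barrier moves by +11.5 kcal/mol from electronic energy to free energy, the methyl member's by +11.3 kcal/mol; the gap between the two, counted as the methyl member's barrier less the propyl member's, changes from +1.1 kcal/mol to +0.9 kcal/mol, by 0.2 kcal/mol.

Across 215 counted pairs of 239 reactions in this class, by size, the median move is 12.5 kcal/mol for a barrier and 0.4 kcal/mol for a gap, and eight gaps of ten move by 0.7 kcal/mol or less; of the 138 pairs with a called gap in electronic energy the order is the same in free energy for 126, the other way round for none and too close to call for 12; this pair is among those counted.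

Should a further pair of this class come up, the gap in free energy is usually found within 0.7 kcal/mol of the gap in electronic energy; a single barrier is another matter: its median move, 12.5 kcal/mol, is at least twice the gap's, 0.4 kcal/mol; these numbers leave aside how near the harmonic treatment comes to the truth.

This pair's own move of the gap, 0.2 kcal/mol, lies within the 0.7 kcal/mol that covers eight cases of ten; the pair's order, called in electronic energy, comes too close to call in free energy.

How often such an estimate holds was counted on some computed cases of the class; for further cases it may hold less often.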